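How far have the two new bonds come at the saddle point of this step, and how high does that saddle point lie?

The step as drawn is `CS(=O)(=O)[N:3]=[N+:5]=[N-:1].N#C[C:4](C#N)=[CH2:2]>>CS(=O)(=O)[N:3]1[N:5]=[N:1][C:4](C#N)(C#N)[CH2:2]1`. As drawn, from left to right, this step is a 1,3-dipolar cycloaddition of an azide to an alkene. Partner A is `CS(=O)(=O)[N:3]=[N+:5]=[N-:1]`, which bears N1, N3 and N5, and partner B is `[CH2:2]=[C:4](C#N)C#N`, which bears C2 and C4.

Start with the drawing. Two bonds form, N3-C2 and N1-C4, and a five-membered ring closes through N3, N5, N1, C4 and C2. No bond breaks as drawn. N3-N5 drops to a single bond, and C2-C4 drops to a single bond. The sulfonyl group sits on N3, at the opposite end of the azide chain from N1. C4 bears both cyano groups, and C2 is a methylene end. The two ends of each partner therefore differ, and this opens a question: does one new bond come further than the other at the saddle point?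

The optimised structure of the saddle point has lengths of 1.93 Å for N3-C2 and 2.35 Å for N1-C4 at the transition state. The closed ring has N3-C2 at 1.47 Å at the product end of the path and N1-C4 at 1.54 Å. To compare progress, note first that the charges are IAO charges and the bond orders are of Wiberg's kind, in the IAO basis, at B3LYP-D3(BJ)/def2-SVP. Then the bond order of N1-C4 at the transition state, 0.26, is smaller than that of N3-C2, 0.47. Measured against the whole change, N3-C2 stands at 49% of its change in bond order at the transition state, and N1-C4 stands at 29% of its change in bond order. The two forming bonds show a synchronicity of 0.74 at the transition state. Elsewhere in the ring the structure has N3-N5 with a bond order of 1.34 at the transition state, C2-C4 with a bond order of 1.37 and N5-N1 with a bond order of 2.22.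

Where does this point lie between the two ends of the path? The saddle point is early, and on average the two forming bonds stand at 39% of their change in bond order at the transition state. Does an intermediate stand on the way to the ring? The path has a single stage.

Which partner gives up electrons on the way to the saddle point? Partner A has given up 0.09 e of charge at the transition state, and partner B has taken up 0.09 e of charge at the transition state. Turning to the frontier orbitals, the gap from the HOMO of partner A to the LUMO of partner B at B3LYP-D3(BJ)/def2-SVP, 5.3 eV, is smaller than the gap from the HOMO of partner B to the LUMO of partner A at B3LYP-D3(BJ)/def2-SVP, 6.5 eV.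

Now the energies, and here unless the sentence names something else, read every energy as electronic energy at ωB97M-V/def2-TZVP on geometries from B3LYP-D3(BJ)/def2-SVP in the gas phase and every barrier as measured from the complex of the two partners. What does it cost to bend each partner into shape? The electronic distortion energy of partner B at B3LYP-D3(BJ)/def2-SVP in the gas phase, 8.9 kcal/mol, is smaller than that of partner A, 20.7 kcal/mol. Against that cost stands an electronic interaction energy of -17.2 kcal/mol between the two distorted partners at the transition state at B3LYP-D3(BJ)/def2-SVP in the gas phase.

How high is the saddle point, then? The calculation gives a 24.6 kcal/mol barrier at ωB97M-V/def2-TZVP//B3LYP-D3(BJ)/def2-SVP in the gas phase, in electronic energy, above the complex of the two partners. Where does the step end? The ring closes with a reaction energy of -11.1 kcal/mol at ωB97M-V/def2-TZVP//B3LYP-D3(BJ)/def2-SVP in the gas phase, in electronic energy, between the minima at the two ends of the path.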